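How high is the barrier when the two central rings of this molecule pass through one plane? We chalk the structure on the board and start from there: `Fc1c[c:2]([F:11])[c:6](-[c:4]2[n:8](-[c:5]3cnc(Cl)c[cH:3]3)cn[c:10]2[Cl:1])[c:7]([F:9])c1`

The moving part is C6-C4, the bond from the fluorinated benzene ring to the imidazole. The step is the passage of two linked aromatic rings through one plane. We mark what each neighbouring atom carries. Around C6-C4, C7 bears a fluorine, C2 bears a fluorine, N8 bears an aryl ring and C10 bears a chlorine. Further out, another fluorine sits opposite C6 on the benzene ring, and a chlorine sits opposite C5 on the pyridine ring. In the flat form C2 lines up with N8, and C7 with C10. Behind both energies and geometries stands a neural network potential, OrbMol v2. Before any of its numbers appear, we hear the forecaster out.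

The forecaster saw substituents on both sides of the bond, F11 and F9 on the benzene ring and the pyridyl ring and a chlorine on the imidazole, and judged the biaryl fully crowded. It reckoned that the imidazole, by splaying its outer bonds, and the small size of fluorine softened that crowding. In the flat form it pictured F11 pressing on the ipso carbon of the pyridyl ring while F9 met the chlorine on C10, two electron-rich halogens pushing apart both sterically and electrostatically. The pyridyl ring, it thought, could turn edge-on, yet its ipso carbon and ortho hydrogens still crowded the fluorine. Opening bond angles at C4 and C6 and some buckling of the rings offered relief, while conjugation returned little at planarity. It therefore settled on a real but modest barrier, well above that of a simple biaryl with fewer ortho groups and well below that of a configurationally stable atropisomer. It pictured the minimum as strongly twisted yet short of perpendicular, held there by slight conjugation and fluorine contact with the pyridyl ring.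

We now put the calculation on the board beside that forecast. Barriers count from the starting minimum, in gas-phase electronic energy. The turn demands a climb of 21.8 kcal/mol to the saddle point. One starting conformer stands behind the barrier. On the barrier the forecaster said 12.0 kcal/mol, which is 9.8 kcal/mol too low. The end lies at 0.1 kcal/mol against the start, which counts as level. The potential stands in for ωB97M-V/def2-TZVPD. Next we sketch the geometry along the path. At the saddle point the angle between the two ring planes comes to 6°; it is about 60° in the form it leaves and about 60° in the form it reaches. On the twist at the start the forecaster gave 65°, which is about 5° too wide. The torsion C2-C6-C4-C10 measures 180° at the saddle point. Then we look along both edges where the rings meet. On the edge where C2 faces N8, the closest contact at the saddle point is F11···C5 at 2.46 Å. On the edge where C7 faces C10, the closest contact at the saddle point is F9···Cl1 at 2.65 Å. We add two entries for the central bond and its surroundings. At the transition state C6-C4 is 1.49 Å; it is 1.46 Å in the form it leaves and 1.46 Å in the form it reaches. In the form it leaves the angle C6-C4-C10 is 132°, at the transition state 133°, in the form it reaches 132°. One last look goes to the far side of the imidazole. The group joined through N8-C5 turns as well. A turn in the opposite sense is equivalent in the drawing, as one ring is symmetric about the axis, and was not computed.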